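A: In `CC[C@@H]1[C@@H]([N+](=O)[O-])[C@@H:1]2[N:5]=[N:2][C@@:6]1(C)[N:8]=[N:3]2>>CC[C@@H]1[C@@H]([N+](=O)[O-])[CH:1]=[N:5][N:2]=[C:6]1C.[N:3]#[N:8]`, C6-N8 and N3-C1 have to break, and no bond forms between atoms that were apart.

B: What joins the atoms of those two bonds in the reactant?

A: C1 and C6 are the two bridgeheads of `CC[C@@H]1[C@@H]([N+](=O)[O-])[C@H:1]2[N:3]=[N:8][C@:6]1(C)[N:2]=[N:5]2`. Three bridges link them: N5 and N2 with a double bond between them, N3 and N8 with a double bond between them, and a bridge of two ring carbons.

B: Which groups stand on that structure?

A: C1 carries one hydrogen and C6 carries the methyl group. The carbon bridge bears the nitro group on the carbon bonded to C1 and the ethyl group on the carbon bonded to C6.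

B: Then C6-N8 and N3-C1 are different bonds?

A: Yes. C6 is a carbon with no hydrogen and N3-C1 ends at a carbon with one, and their neighbours in the carbon bridge differ as well.

B: What size are the rings as drawn?

A: Any two bridges close a ring of six atoms. C1, N5, N2, C6 and the two bridge carbons make one such ring.

B: What leaves, and what stays?

A: N8 and N3 leave as `[N:3]#[N:8]`, and N8-N3 becomes a triple bond. C6-N2 rises to a double bond, C1-N5 rises to a double bond, and N5-N2 drops to a single bond.

B: So the remainder is `CC[C@H]1C(C)=NN=C[C@@H]1[N+](=O)[O-]`?

A: Yes, a ring of six atoms in which C1, N5, N2 and C6 form a chain of double, single and double bonds. The carbon bridge keeps its nitro group and its ethyl group.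

B: How high is the barrier to this step?

A: Energies are electronic, at B3LYP-D3(BJ)/def2-SVP; the barrier is counted from the minimum at the reactant end of the path; each number in a solvent rests on single points at the gas-phase geometries and is set against the gas phase; 0.5 kcal/mol or less counts as about the same.

B: And the number itself?

A: For this step the calculation gives a barrier of 8.6 kcal/mol in the gas phase.

B: With the conductor-like model, acetonitrile raises the barrier by 0.1 kcal/mol; toluene raises it by 0.1 kcal/mol: both count as about the same as in the gas phase.

A: With SMD, acetonitrile raises the barrier by 0.3 kcal/mol; toluene raises it by 0.1 kcal/mol: both count as about the same as in the gas phase.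

B: The conductor-like model and SMD lie within 0.5 kcal/mol of each other in the barrier, for each solvent.

A: Charges are IAO charges.

B: The labelled atoms as drawn are the bridgeheads C1 and C6 and the four bridge nitrogens N2, N3, N5 and N8; at them C6-N8 and N3-C1 break, C6-N2 and C1-N5 rise to double bonds, N5-N2 drops to a single bond, and N8-N3 becomes a triple bond.

A: Signs aside, the labelled atoms bear about as much charge at the transition state as at the reactant end of the path.

B: Take 100 steps computed alike whose labelled atoms bear about as much charge, signs aside, at the transition state: acetonitrile in the conductor-like model lowers the barrier in 51 of them, leaves it about the same in 33 and raises it in 16; this step is among the 33 with about the same barrier; in SMD acetonitrile leaves this step's barrier about the same.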